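What can be read off the drawing before any number is asked for? The reactant is `CCO/[CH:2]=[CH:1]/[CH2:7][O:4][CH:3]=[CH2:5]`. An ethoxy group sits on C2, which is doubly bonded to C1 with a trans arrangement. C1 carries the methylene C7, and C7 is bonded to the ether oxygen O4. On the other side of O4 stands a vinyl group, C3 and its terminal methylene C5. The product is `CCO[C@@H:2]([CH2:5][CH:3]=[O:4])[CH:1]=[CH2:7]`. Comparing the two drawings, C5-C2 forms and O4-C7 breaks. C3-O4 rises to a double bond, which gives the aldehyde, and C7-C1 rises to a double bond as well. C5-C3 drops to a single bond, and so does C1-C2. The reacting atoms form a ring of six atoms at the transition state, in a chair shape.

What would somebody say who had only these drawings? The forecaster reasoned that the carbon-oxygen bond is the weaker and more polarizable of the two. It reasoned that oxygen can carry charge, so the cleavage should run ahead of the carbon-carbon bond formation. The forecaster thought that the ethoxy group on C2 would support positive character on the allyl part, which should reinforce that sequence. The forecaster argued that turning a vinyl ether into a carbonyl group should release much energy, so the transition state should come early. For the barrier it expected a moderate value, which the ethoxy group should bring somewhat below that of the unsubstituted parent. It expected one pass over the top, with no intermediate on the way.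

Two conventions have to be fixed before anything can be checked. On energies, barriers are counted from the minimum at the reactant end of the path; unless something else is named they are given in electronic energy, in the gas phase, at B3LYP-D3(BJ)/def2-SVP. On bonds, by bond order is meant the Wiberg bond order in the IAO basis.

Now the path itself, from the reactant end. The thing to look at is the pair of contacts that close the ring on either side, the ether bond at C7 and the gap from C5 to C2. In the calculation, at 25% of the stretch of the path in which the bonds change the electronic energy at B3LYP-D3(BJ)/def2-SVP in the gas phase is 22.8 kcal/mol above the minimum at the reactant end of the path, with C5-C2 at 2.56 Å (bond order 0.12), O4-C7 at 1.82 Å (0.59).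

What has to be known next is how the same two contacts stand in the middle of the stretch. There, at 50% of that stretch the energy is 26.0 kcal/mol, with C5-C2 at 2.32 Å (bond order 0.36), O4-C7 at 2.12 Å (0.26).

Does one bond move ahead of the other? As to the sequence, the blind forecast that O4-C7 would change before C5-C2 along the path holds: along the path O4-C7 changes before C5-C2.

Where between these points is the top? On its position, the forecast that the transition state would be early does not hold: judged by how far the bond changes have come, the transition state is central.

Is there any halt on the way? The forecast that the path would run in one stage holds: the path runs in one stage.

How high is the top? The optimised path has a barrier in electronic energy above the minimum at the reactant end of the path at B3LYP-D3(BJ)/def2-SVP in the gas phase that comes to 26.4 kcal/mol. A single-point check on the same geometries yields a barrier in electronic energy above the minimum at the reactant end of the path at ωB97M-V/def2-TZVP//B3LYP-D3(BJ)/def2-SVP in the gas phase that comes to 32.0 kcal/mol. Regarding the height, the blind forecast of 27.0 kcal/mol for the barrier in electronic energy above the minimum at the reactant end of the path at B3LYP-D3(BJ)/def2-SVP in the gas phase lies 0.6 kcal/mol over the calculated value and counts as a hit.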